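Here is the reaction as drawn, so look at it with me: `n1cn([C:5](=[CH2:8])c2cccc(c2)OCc2ccc(Cl)cc2)cc1.F[C:4](F)F>>F[C:4]([CH2:8][C:5](c1cc(OCc2ccc(Cl)cc2)ccc1)n1cncc1)(F)F`. What sits on the reacting atoms? C5 carries three things: an imidazole ring, bonded through nitrogen, a benzene ring, and the double bond to C8. That benzene ring also bears an ether oxygen, which links it to a chlorobenzyl group. C8 is a bare methylene carbon with two hydrogens. C4 is the radical carbon of the other partner, and it carries three fluorines.

In kind, the step is an attack of a carbon radical at the methylene end of a vinyl arene.

Which bonds change? Between the two sides of the arrow, C8-C4 forms and C8-C5 drops to a single bond. As drawn, the product has its radical centre on C5, between the imidazole ring and the benzene ring.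

So what should you ask of the transition state? How close has C4 come to C8 there? And has the double bond changed at that point? You need a reference for the second question. Take C8-C5 in the reactant, where you find C8-C5 at 1.33 Å in the path's first minimum. Now look at the transition state, which has C8-C4 of length 2.50 Å at the saddle and a C8-C5 distance of 1.34 Å at the saddle point. For comparison, next come a C8-C4 distance of 1.52 Å in the path's last minimum and a C8-C5 distance of 1.50 Å at the path's product end.

Now for the energies. Before we go on: the scale is gas-phase free energy (low modes after Grimme, at 298 K and 1 atm), from the two partners' complex. Both geometries and energies were obtained with OrbMol v2 (a neural network potential).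

How high is the step? The calculation returns a barrier of 3.2 kcal/mol. And where does it come out? This step has a -39.2 kcal/mol reaction energy, from start to end of the path. The barrier counts from a single conformer and arrangement of the partners, and a lower one is not ruled out. The potential approximates ωB97M-V/def2-TZVPD.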